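`O=[S:9]1(=O)[CH2:7][CH:6]=[C:3](Cl)[CH2:1]1>>O=[S:9]=O.Cl[C:3]([CH:6]=[CH2:7])=[CH2:1]`

`O=[S:9]1(=O)[CH2:7][CH:6]=[CH:3][CH2:1]1>>O=[S:9]=O.[CH2:7]=[CH:6][CH:3]=[CH2:1]`

The pair shown is made of two reactions of a single class: from left to right as drawn, a cheletropic loss of sulfur dioxide from a 3-sulfolene to a diene each time.

The chloro member and the hydrogen member both start from one molecule, a five-membered ring holding a sulfur atom with two oxygens on it, and both end in two molecules: sulfur dioxide and an open-chain diene. The ring runs S9, C1, C3, C6, C7, with its double bond between C3 and C6. On the right-hand side C7-S9 and C1-S9 are gone, and S9 stands free of the carbon chain. C7-C6 rises to a double bond, C3-C1 rises to a double bond, and C6-C3 drops to a single bond. The one group that changes sits on C3: chlorine in the chloro member, hydrogen in the hydrogen member. On the left-hand side C3 is a carbon of the ring double bond, next to C1, which carries one of the bonds to S9. On the right-hand side the group is still on C3, now an inner carbon of the diene, double-bonded to C1 and singly bonded to C6.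

Lower means further towards the negative; at 1.0 kcal/mol or less apart, two reaction energies are too close to call; the four numbers rest on the structures optimised in the gas phase; neither the kind of energy nor the level changes: each number is an electronic reaction energy at B3LYP-D3(BJ)/def2-SVP; right-hand side less left-hand side, taken between the separate, relaxed molecules of the two sides: that is either member's reaction energy.

In the gas phase the chloro member shows a reaction energy of 5.0 kcal/mol, the hydrogen member one of 6.0 kcal/mol: a difference of 1.0 kcal/mol, too close to call.

The reaction energies in a conductor-like polarizable continuum model of toluene are 6.7 kcal/mol (the chloro member) and 8.1 kcal/mol (the hydrogen member): the chloro member is lower in reaction energy by 1.4 kcal/mol.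

Subtracting the chloro member's reaction energy from the hydrogen member's gives the energy of a formal exchange: the hydrogen member's reaction forwards, the chloro member's backwards.

Between the gas phase and the conductor-like model of toluene the shifts in reaction energy are +1.7 kcal/mol for the chloro member, +2.1 kcal/mol for the hydrogen member; with its sign, the difference is +1.0 kcal/mol before and +1.4 kcal/mol after the change, 0.4 kcal/mol apart.

Within the class (365 counted pairs from 285 reactions), this change of medium shifts a reaction energy by 1.7 kcal/mol and the difference within a pair by 0.2 kcal/mol, median sizes; in eight pairs out of ten the difference changes by at most 0.5 kcal/mol; 269 pairs can be ranked in the gas phase, and in the conductor-like model of toluene the ranking is unchanged in 262, reversed in none and lost, as too close, in 7; this pair was itself counted.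

Given a further pair from this class, carry the difference in the gas phase over unchanged; eight times out of ten the difference in the conductor-like model of toluene lies within 0.5 kcal/mol of that; of the 269 ranked pairs the ranking survives in 262; for a single reaction energy the median shift is 1.7 kcal/mol, two times the difference's 0.2 kcal/mol or more; the 0.5 kcal/mol reflects how the differences scatter, not how accurate the continuum model is.

This pair's own difference changes by 0.4 kcal/mol between the two settings, within the rule's 0.5 kcal/mol; the call is too close in the gas phase; in the conductor-like model of toluene the lower reaction energy belongs to the chloro member.

How often such an estimate holds was counted on some computed cases of the class; for further cases it may hold less often.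

B3LYP-D3(BJ)/def2-SVP puts the gas-phase reaction energies too low: on the same geometries ωB97M-V/def2-TZVP gives +15.4 kcal/mol for the chloro member and +16.6 kcal/mol for the hydrogen member.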